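Start with what sits on the reacting atoms. The nitrile oxide `[O-:8][N+:5]#[C:2]c1ccc(F)cc1` carries a para-fluorophenyl group on its carbon C2, with N5 and O8 running on from that carbon. The alkene `[CH2:9]=[C:4](C)C(F)(F)F` has a bare methylene end at C9, and its other end, C4, bears a methyl group and a trifluoromethyl group. As the labels are drawn, C2-C9 forms, O8-C4 forms, and C9-C4 drops to a single bond. The product `C[C@:4]1(C(F)(F)F)[CH2:9][C:2](c2ccc(F)cc2)=[N:5][O:8]1` is a five-membered ring of C2, N5, O8, C4 and C9.

The forecaster reasoned that the trifluoromethyl group would pull electron density out of the alkene. It reasoned that this would make the alkene a poorer donor toward the dipole carbon. The forecaster thought the methyl group would push back a little. The forecaster expected these two groups to slow the step somewhat against a simple terminal alkene. The two substituents on C4 should add some penalty at the transition state. The forecaster assumed that the fluorophenyl group would stabilise the reactant and raise the barrier slightly.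

The forecaster judged that exchanging a carbon-carbon pi bond and one pi bond of the carbon-nitrogen triple bond for two new sigma bonds would release a great deal of energy. The loss of the dipole and of the aryl conjugation should give part of that back, though the forecaster was mistaken about the conjugation, as the aryl ring stays conjugated with the carbon-nitrogen double bond in the product. The quaternary centre at C4 should give back a little more.

Now for numbers: what follows is electronic energy at ωB97M-V/def2-TZVP on geometries from B3LYP-D3(BJ)/def2-SVP in the gas phase wherever nothing else is named, with each barrier counted from the separated molecules. The climb to the saddle point of this cycloaddition is a 12.7 kcal/mol barrier in electronic energy above the separated molecules at ωB97M-V/def2-TZVP//B3LYP-D3(BJ)/def2-SVP in the gas phase. On that height, the blind forecast of 14.0 kcal/mol for the barrier in electronic energy above the separated molecules at ωB97M-V/def2-TZVP//B3LYP-D3(BJ)/def2-SVP in the gas phase was 1.3 kcal/mol too high, which counts as a hit. Over the whole step the calculation gives a reaction energy of -52.0 kcal/mol in electronic energy between the separate, relaxed molecules of the two sides at ωB97M-V/def2-TZVP//B3LYP-D3(BJ)/def2-SVP in the gas phase. The blind forecast of -42.0 kcal/mol for the reaction energy in electronic energy between the separate, relaxed molecules of the two sides at ωB97M-V/def2-TZVP//B3LYP-D3(BJ)/def2-SVP in the gas phase was 10.0 kcal/mol too high.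

The minimum at the reactant end of the path is a starting point of its own. From there the climb to the same saddle point is an 18.2 kcal/mol barrier in electronic energy above the complex of the two partners at ωB97M-V/def2-TZVP//B3LYP-D3(BJ)/def2-SVP in the gas phase. Counted from the complex of the two partners the barrier in electronic energy at B3LYP-D3(BJ)/def2-SVP in the gas phase is 8.0 kcal/mol higher than counted from the separated molecules. One caution: in a basis of this size each partner borrows the other's basis functions once the two are close, which lowers the complex and the transition state by a few kcal/mol against the separated molecules (basis-set superposition).

Next, the level of theory, with the structures left untouched. With the saddle point and the minima on both sides kept as optimised at B3LYP-D3(BJ)/def2-SVP, the barrier in electronic energy above the separated molecules in the gas phase comes to 7.9 kcal/mol at B3LYP-D3(BJ)/def2-SVP, 6.6 kcal/mol at B3LYP-D3(BJ)/6-31G(d), 11.2 kcal/mol at M06-2X/6-31G(d) and 12.7 kcal/mol at ωB97M-V/def2-TZVP. Two of those entries also read as shifts. Set against B3LYP-D3(BJ)/def2-SVP, B3LYP-D3(BJ)/6-31G(d)//B3LYP-D3(BJ)/def2-SVP lowers the barrier, counted from the separated molecules, by 1.3 kcal/mol, both in electronic energy in the gas phase. Going the other way, set against B3LYP-D3(BJ)/def2-SVP, M06-2X/6-31G(d)//B3LYP-D3(BJ)/def2-SVP raises the barrier, counted from the separated molecules, by 3.2 kcal/mol, both in electronic energy in the gas phase.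

Last, the solvent, the thing a chemist picks at the start of a run. Going from the gas phase to a conductor-like polarizable continuum model of acetonitrile at B3LYP-D3(BJ)/def2-SVP, in electronic energy, moves the barrier, counted from the separated molecules, by 0.8 kcal/mol, which counts as about the same, and going from the gas phase to the SMD (solvation model based on density) continuum model of acetonitrile at B3LYP-D3(BJ)/def2-SVP, in electronic energy, moves the barrier, counted from the separated molecules, by 0.3 kcal/mol, which counts as about the same. Toluene comes next: going from the gas phase to a conductor-like polarizable continuum model of toluene at B3LYP-D3(BJ)/def2-SVP, in electronic energy, moves the barrier, counted from the separated molecules, by 0.4 kcal/mol, which counts as about the same, and going from the gas phase to the SMD (solvation model based on density) continuum model of toluene at B3LYP-D3(BJ)/def2-SVP, in electronic energy, moves the barrier, counted from the separated molecules, by 0.9 kcal/mol, which counts as about the same.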